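I start with what the forecaster could see. It had the two drawn structures, the list of changing bonds, the method and the medium. It saw no energy, no length and no bond order.

I read the structures myself. The reactant is `C/[CH:7]=[C:1](/O)[C:2](=[O:9])[CH:5](O)O`. C5 carries two hydroxyl groups and is bonded to C2. C2 is a carbonyl carbon, double-bonded to O9. C1 bears a hydroxyl group and is double-bonded to C7. C7 bears a methyl group. The product is `C[CH:7]([C:1](O)=[C:2]=[O:9])[CH:5](O)O`. There C5 is bonded to C7. So C5-C2 breaks and C5-C7 forms. C1-C7 drops to a single bond. C2-C1 rises to a double bond. No bond to hydrogen changes. One carbon group moves along a chain of three carbons.

Now the forecast. The forecaster reasoned that a shift of this kind has no help from orbital symmetry. It reasoned that C5 would grip both ends only weakly while bridging them. The two hydroxyl groups on C5 were expected to steady some positive character there. The oxygen atoms on the three-carbon frame were expected to spread negative character. The forecaster thought that this would give some relief and that the barrier would still be very large. The forecaster argued that the product gives up the conjugation of the reactant, so the step should cost energy. From that cost it inferred a saddle point that would look like the product. The old bond should then be stretched a long way. The new bond should be somewhat longer still.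

On to the calculation. I take the geometry before anything else. The old bond starts as C5-C2 at 1.54 Å at the reactant end of the path. The optimised saddle point has C5-C2 at 2.23 Å at the transition state. The forecast of 2.15 Å for C5-C2 is 0.08 Å shorter than the calculated value and counts as a hit. Then the new bond. The same structure shows C5-C7 at 2.47 Å. For this distance, the forecast of 2.20 Å for C5-C7 is 0.27 Å shorter than the calculated value. The bond ends as C5-C7 at 1.53 Å at the product end of the path.

Next the energy. A convention is needed: what follows is electronic energy at ωB97M-V/def2-TZVP on geometries from B3LYP-D3(BJ)/def2-SVP in the gas phase wherever nothing else is named, with each barrier counted from the minimum at the reactant end of the path. The climb comes out as a barrier in electronic energy above the minimum at the reactant end of the path at ωB97M-V/def2-TZVP//B3LYP-D3(BJ)/def2-SVP in the gas phase that comes to 91.9 kcal/mol. The blind forecast of 52.0 kcal/mol for the barrier in electronic energy above the minimum at the reactant end of the path at ωB97M-V/def2-TZVP//B3LYP-D3(BJ)/def2-SVP in the gas phase lies 39.9 kcal/mol under the calculated value. Across the whole step I note a 14.3 kcal/mol reaction energy in electronic energy between the minima at the two ends of the path at ωB97M-V/def2-TZVP//B3LYP-D3(BJ)/def2-SVP in the gas phase.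

How far along are the bonds at the top? A definition: by bond order is meant the Wiberg bond order in the IAO basis, by charge the IAO charge, at B3LYP-D3(BJ)/def2-SVP. For the old bond, C5-C2 has covered 64% of the way to its product bond order at the transition state. For the new one, C5-C7 has covered 28% of the way to its product bond order. As an average, the two forming and breaking bonds have made 46% of their change in bond order on average. On the place of the saddle point, the blind forecast that the transition state would be late does not hold: the saddle point is central.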